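In `c1ccc([C:3]#[N+:7][S-:1])cc1.COC[C:4](C)=[CH2:9]>>COC[C@:4]1(C)[C:3](c2ccccc2)=[N:7][S:1][CH2:9]1` the new bonds C3-C4 and S1-C9 form, whereas in `c1ccc([C:3]#[N+:7][S-:1])cc1.COC[C:4](C)=[CH2:9]>>COC[C@@:4]1(C)[S:1][N:7]=[C:3](c2ccccc2)[CH2:9]1` the new bonds C3-C9 and S1-C4 form. No bond breaks outright in either reaction: on both routes C4-C9 drops to a single bond, and C3-N7, drawn as a triple bond in the starting molecule, stands as a double bond in the ring. Both routes begin from the same pair, `c1ccc([C:3]#[N+:7][S-:1])cc1` and `COC[C:4](C)=[CH2:9]`. The first of these carries a phenyl ring on C3 and formal charges as drawn, positive on N7 and negative on S1; neither product carries formal charges. In the second, C4 bears a methyl group and a methoxymethyl group, and C9 is a methylene end.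

The fork lies in which end of the alkene meets C3 and which meets S1. On the substituted carbon at carbon path, the ring of `COC[C@@:4]1(C)[CH2:9][S:1][N:7]=[C:3]1c1ccccc1` runs C3, N7, S1, C9, C4 and back to C3, with C4 bonded to the phenyl-bearing C3. On the substituted carbon at sulfur path, the ring of `COC[C@:4]1(C)[CH2:9][C:3](c2ccccc2)=[N:7][S:1]1` runs C3, N7, S1, C4, C9 and back to C3, with C4 bonded to S1. Each product is a five-membered ring.

Two measures describe the new bonds on the way to these rings, distance and bond order; by bond order is meant the Wiberg bond order in the IAO basis, at B3LYP-D3(BJ)/def2-SVP. How far has each new bond come at each saddle point? How high is each barrier, and which path has the smaller one?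

The saddle point on the route to `COC[C@@:4]1(C)[CH2:9][S:1][N:7]=[C:3]1c1ccccc1` shows C3-C4 at 2.29 Å and S1-C9 at 2.60 Å at the transition state of the substituted carbon at carbon path. In bond order, C3-C4 stands at 29% of its change in bond order, and S1-C9 stands at 33% of its change in bond order. Is one of the two new bonds further along on this path? S1-C9 and C3-C4 are about equally far along at the transition state of the substituted carbon at carbon path.

The saddle point on the route to `COC[C@:4]1(C)[CH2:9][C:3](c2ccccc2)=[N:7][S:1]1` shows C3-C9 at 2.24 Å and S1-C4 at 2.82 Å at the transition state of the substituted carbon at sulfur path. In bond order, C3-C9 stands at 29% of its change in bond order, and S1-C4 stands at 23% of its change in bond order. And where on the path do the two saddle points stand? The transition state is early in both paths.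

Next come the barriers. Energies are given in electronic energy at ωB97M-V/def2-TZVP//B3LYP-D3(BJ)/def2-SVP in the gas phase and a barrier is counted from the separated molecules, unless something else is named. In the calculation, going from the substituted carbon at sulfur path to the substituted carbon at carbon path raises the barrier in electronic energy above the separated molecules at ωB97M-V/def2-TZVP//B3LYP-D3(BJ)/def2-SVP in the gas phase by 1.9 kcal/mol, from 10.4 kcal/mol to 12.3 kcal/mol. The substituted carbon at sulfur path is favoured over the substituted carbon at carbon path, of the paths computed.

What of the ring products themselves? The reaction energy in electronic energy between the separate, relaxed molecules of the two sides at ωB97M-V/def2-TZVP//B3LYP-D3(BJ)/def2-SVP in the gas phase on the substituted carbon at carbon path, -48.7 kcal/mol, is higher than that on the substituted carbon at sulfur path, -53.2 kcal/mol.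

How far does the gap between the barriers hang on the method? The barrier in electronic energy above the separated molecules at B3LYP-D3(BJ)/def2-SVP in the gas phase on the substituted carbon at sulfur path, 5.4 kcal/mol, is lower than that on the substituted carbon at carbon path, 8.5 kcal/mol.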